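`C=[CH:9][O:5][C:4](=C)[N:1](C)O`

As drawn, O5 links two unsaturated carbons in an open-chain molecule: C9 bears one hydrogen and a double bond to a methylene end, and C4 bears a double bond to a second methylene end and a single bond to N1, while N1 carries a methyl group and a hydroxyl group. The step is `C=[CH:9][O:5][C:4](=C)[N:1](C)O>>C=[CH:9][N:1](C)O.C=[C:4]=[O:5]`. The class of this step gathers steps that start from one molecule, drawn from two public data sets and recomputed alike, in each of which, as here, a carbon-nitrogen bond forms, a carbon-nitrogen bond breaks, a carbon-oxygen bond breaks and a carbon-oxygen single bond becomes a double bond. For the class it counts which bonds change and which of them share an atom, nothing else in the molecule; no member has more than 10 non-hydrogen atoms. The four reacting atoms lie along one chain in the reactant, in the sequence C9, O5, C4, N1, with the vinyl carbon C9 at one end and the substituted nitrogen N1 at the other. The N1-C9 bond forms between these two chain ends, while the C9-O5 and N1-C4 bonds break. The C4-O5 bond rises to a double bond. At the saddle point, N1, C4, O5 and C9 form a ring of four atoms. The one reactant gives two products. In `C=[CH:9][N:1](C)O`, N1 now bears the vinyl group through C9. In the ketene `C=[C:4]=[O:5]`, C4 bears double bonds to O5 and to its methylene carbon, and O5 is bonded to C4 alone. Barriers from the minimum at the reactant end of the path, in electronic energy, in the gas phase, on geometries optimised at B3LYP-D3(BJ)/def2-SVP. Between M06-2X/def2-TZVP and ωB97M-V/def2-TZVP this step's barrier moves by -2.1 kcal/mol: from 50.6 kcal/mol to 48.5 kcal/mol. Among the 128 steps of its class computed alike the median move is -2.5 kcal/mol; between -3.8 kcal/mol and -1.5 kcal/mol lie eight of ten: this step lies inside that span. The barrier at M06-2X/def2-TZVP with the class's median added came within 1.3 kcal/mol of the barrier at ωB97M-V/def2-TZVP in eight of ten or more of these steps: allow for as much on a next step of the class. Two distances for this step: 2.1 kcal/mol between its barriers at M06-2X/def2-TZVP and at ωB97M-V/def2-TZVP as they stand, 0.4 kcal/mol once the median is added (48.1 kcal/mol): the latter is within the allowance. This step belongs to the 128 steps counted.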